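Look at the two reacting centres in this drawing: `COC[S@:3](C)=O.Clc1ccc([C:2](=[O:5])[O:9][OH:6])cc1>>COC[S@:3](C)(=O)=[O:6].Clc1ccc([C:2]([OH:5])=[O:9])cc1`. Which groups sit there? Sulfur S3 carries a methyl group, a methoxymethyl group and one oxygen, and the peroxy oxygen O6 carries H6 and O9. As drawn, from left to right, this step is an oxidation of a sulfoxide to a sulfone by a peracid. The barrier is computed for the neutral sulfoxide and the neutral peracid in the gas phase, so it gives no rate, and this step alone does not show how a sulfoxide compares with its sulfide. What does the partner of the sulfoxide look like? The peracid is a benzene ring with chlorine on one carbon and, para to it, the carbon C2. C2 bears a double bond to O5 and a single bond to O9, and O9 is linked to O6, the hydroxyl oxygen that holds H6. Which bonds must change? S3-O6 forms and O6-O9 breaks, and this passes O6 from the peracid to sulfur. O6-H6 breaks as well, and H6-O5 forms, which places the hydrogen on the carbonyl oxygen of the peracid. At the carbon, C2-O5 drops to a single bond and O9-C2 rises to a double bond. What is new in the products? Sulfur S3 now bears two oxygens in the sulfone, `COCS(C)(=O)=O`, and C2 is the carboxyl carbon of the acid `[O:9]=[C:2]([OH:5])c1ccc(Cl)cc1`, with O9 as its carbonyl oxygen and O5 as its hydroxyl oxygen. The geometries come from B3LYP-D3(BJ)/def2-SVP; the barriers, electronic energies in the gas phase, count from the separated molecules. This step's barrier is 2.9 kcal/mol at B3LYP-D3(BJ)/def2-SVP and 15.9 kcal/mol at ωB97M-V/def2-TZVP: it moves by +13.0 kcal/mol. The class's own record, 44 steps computed alike: a median move of +11.9 kcal/mol, eight of ten from +11.0 kcal/mol to +13.0 kcal/mol: this step lies at the upper edge of that span. For a next step computed alike expect the barrier at ωB97M-V/def2-TZVP within 1.1 kcal/mol of its barrier at B3LYP-D3(BJ)/def2-SVP plus the class's median: the sum lay that near in eight of ten or more of the steps counted. Left as it stands, this step's 2.9 kcal/mol at B3LYP-D3(BJ)/def2-SVP lies 13.0 kcal/mol from its barrier at ωB97M-V/def2-TZVP; adding the median gives 14.8 kcal/mol and leaves 1.1 kcal/mol: within the allowance. This step is itself among the 44 steps counted.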